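`COC(=O)[C:2]1=[C:8](c2cccnc2)[C@@H:1]2O[C@H:7]1[CH:4]=[CH:3]2`

Notes for later, reading the structure before anything else. The ester group sits on C2 and the pyridyl ring on C8, and those two carbons share a ring double bond. Right next to them stand the bridgehead carbons: C1 is bonded to C8, and C7 is bonded to C2. Each bridgehead carries one hydrogen and the bridging oxygen. C3 and C4 hold the other ring double bond, with C3 on C1 and C4 on C7.

The reaction as drawn: `COC(=O)[C:2]1=[C:8](c2cccnc2)[C@@H:1]2O[C@H:7]1[CH:4]=[CH:3]2>>COC(=O)[c:2]1[c:8](-c2cccnc2)[cH:1]o[cH:7]1.[CH:3]#[CH:4]`. The step drawn here, read from left to right, is a retro-Diels-Alder loss of an alkyne from a 7-oxanorbornadiene to a furan.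

Bookkeeping from the drawing: C1-C3 and C7-C4 break. C1-C8 and C2-C7 rise to double bonds, C3-C4 rises to a triple bond, and C8-C2 drops to a single bond. C3 and C4 leave as acetylene. The oxygen stays in the new ring, bonded to C1 and C7.

How hard should this be, from the structures alone? The forecaster reasoned that breaking two carbon-carbon bonds would cost energy. It judged unsubstituted acetylene a poor sink for that energy. The forecaster expected the furan ring and its conjugated substituents to pay some of that back. It thought the gain from furan would be weak next to benzene. The ester group and the pyridyl ring should ease the climb by extending conjugation in the emerging furan. The step was expected to stay somewhat uphill in electronic energy. The forecaster expected a barrier typical of the release of a small unstabilized fragment.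

Before any energy, the convention: the level is ωB97M-V/def2-TZVP//B3LYP-D3(BJ)/def2-SVP in the gas phase and the energies are given in electronic energy, unless something else is named; a barrier is counted from the reactant at its lowest located minimum.

How high is the climb? The calculation puts it at a 42.8 kcal/mol barrier in electronic energy above the reactant at its lowest located minimum at ωB97M-V/def2-TZVP//B3LYP-D3(BJ)/def2-SVP in the gas phase. The blind forecast of 36.0 kcal/mol for the barrier in electronic energy above the reactant at its lowest located minimum at ωB97M-V/def2-TZVP//B3LYP-D3(BJ)/def2-SVP in the gas phase was 6.8 kcal/mol too low.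

Now the zero. The path has a starting point of its own, which gives a 41.7 kcal/mol barrier in electronic energy above the minimum at the reactant end of the path at ωB97M-V/def2-TZVP//B3LYP-D3(BJ)/def2-SVP in the gas phase.

What about the method, with the structures left alone? Keeping the structures of the saddle point and of the minima on both sides as B3LYP-D3(BJ)/def2-SVP gave them, the barrier in electronic energy above the reactant at its lowest located minimum in the gas phase is 40.3 kcal/mol at B3LYP-D3(BJ)/def2-SVP, 40.0 kcal/mol at M06-2X/6-311+G(d,p), 44.2 kcal/mol at ωB97X-D/6-311+G(d,p), 43.8 kcal/mol at ωB97X-D/def2-TZVP and 42.8 kcal/mol at ωB97M-V/def2-TZVP.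

Now each shift in turn. Set against B3LYP-D3(BJ)/def2-SVP, M06-2X/6-311+G(d,p)//B3LYP-D3(BJ)/def2-SVP moves the barrier, counted from the reactant at its lowest located minimum, by 0.4 kcal/mol, which counts as about the same, both in electronic energy in the gas phase. Two more shifts share one functional. Set against B3LYP-D3(BJ)/def2-SVP, ωB97X-D/6-311+G(d,p)//B3LYP-D3(BJ)/def2-SVP raises the barrier, counted from the reactant at its lowest located minimum, by 3.9 kcal/mol, both in electronic energy in the gas phase. Set against B3LYP-D3(BJ)/def2-SVP, ωB97X-D/def2-TZVP//B3LYP-D3(BJ)/def2-SVP raises the barrier, counted from the reactant at its lowest located minimum, by 3.5 kcal/mol, both in electronic energy in the gas phase.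

Last, where the step leads. The path has a reaction energy in electronic energy between the minima at the two ends of the path at ωB97M-V/def2-TZVP//B3LYP-D3(BJ)/def2-SVP in the gas phase that comes to 13.0 kcal/mol. Its ends also carry a reaction energy in electronic energy between the minima at the two ends of the path at B3LYP-D3(BJ)/def2-SVP in the gas phase that comes to 9.5 kcal/mol. Full separation gives a reaction energy in electronic energy between the separate, relaxed molecules of the two sides at ωB97M-V/def2-TZVP//B3LYP-D3(BJ)/def2-SVP in the gas phase that comes to 18.9 kcal/mol. The blind forecast of 10.0 kcal/mol for the reaction energy in electronic energy between the separate, relaxed molecules of the two sides at ωB97M-V/def2-TZVP//B3LYP-D3(BJ)/def2-SVP in the gas phase was 8.9 kcal/mol too low.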